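In `C[C:4](C)=[N+:8]=[N-:7].C[N:1]=[CH2:3]>>C[C:4]1(C)[N:8]=[N:7][N:1](C)[CH2:3]1` the bonds to make are C4-C3 and N7-N1, and no bond breaks outright. As drawn, from left to right, this step is a 1,3-dipolar cycloaddition of a diazo compound to an imine.

Start with the diazo compound. C4 carries two methyl groups and no hydrogen, and it is double-bonded to N8, which is in turn double-bonded to N7. The formal plus charge stands on N8 and the formal minus charge on N7, the terminal atom of the chain. That gives a row of three atoms, C4, N8 and N7, and the two ends of the row are the atoms that take on new partners. N7 bears no substituent at all.

Then the imine. C3 is a methylene end with two hydrogens, double-bonded to N1, and N1 carries one methyl group. The two reacting atoms here are the two atoms of that double bond.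

The pairing is easy to mix up, so note it down: C4 pairs with C3, carbon with carbon, and N7 pairs with N1, nitrogen with nitrogen. N8 gets no new partner and stays between C4 and N7. C4-N8 drops to a single bond, and C3-N1 drops to a single bond.

New in the product, `C[N:1]1[CH2:3][C:4](C)(C)[N:8]=[N:7]1`, is a five-membered ring closed by C4-C3 and N7-N1, with a double bond between N8 and N7 and no formal charges left. C4 keeps both methyl groups, C3 its two hydrogens, and N1 its methyl group.

Electronic energies in the gas phase, barriers from the separated molecules; both levels on geometries from B3LYP-D3(BJ)/def2-SVP.

At M06-2X/def2-TZVP this step's barrier is 15.5 kcal/mol, at ωB97M-V/def2-TZVP 13.9 kcal/mol: a move by -1.6 kcal/mol. For that change the class's median is -1.7 kcal/mol over 46 steps computed alike; eight of ten lie between -2.4 kcal/mol and -0.9 kcal/mol; this step lies inside that span. Add the class's median to a barrier at M06-2X/def2-TZVP: in eight of ten or more of these steps the sum lay within 0.8 kcal/mol of the barrier at ωB97M-V/def2-TZVP; on a next step of the class allow for as much. For this step the sum is 13.8 kcal/mol and the barrier at ωB97M-V/def2-TZVP 13.9 kcal/mol: 0.1 kcal/mol apart, within the allowance; with nothing added the two barriers lie 1.6 kcal/mol apart; this step is one of the 46 steps counted.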